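Which bonds have to be made and broken in `C[N:7]=[N+:4]=[N-:6].NC(=O)[CH:8]=[CH2:5]>>C[N:7]1[N:4]=[N:6][CH2:5][C@@H:8]1C(N)=O`, between N7, N4, N6, C8 and C5?

As drawn, from left to right, this step is a 1,3-dipolar cycloaddition of an azide to an alkene.

N7-C8 and N6-C5 are the bonds to make, each a new bond between the two molecules on the left. Those molecules are `C[N:7]=[N+:4]=[N-:6]`, methyl azide, and `[CH2:5]=[CH:8]C(N)=O`, acrylamide. The azide is a chain of three nitrogens: N7 carries the methyl group, N4 in the middle has a formal plus charge, and the terminal N6 has a formal minus charge. In acrylamide, the double bond C8-C5 joins C8, which bears the primary amide group, to the methylene end, C5. No pair of atoms bonded on the left comes apart on the right. What goes are second bonds: N7-N4 drops to a single bond, and C8-C5 drops to a single bond. On the right stands one molecule, `C[N:7]1[N:4]=[N:6][CH2:5][C@@H:8]1C(N)=O`, a five-membered ring of N7, N4, N6, C5 and C8 with no formal charges. C8 is drawn as a stereocentre in one configuration.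

Geometries, harmonic frequencies and energies are all computed at B3LYP-D3(BJ)/def2-SVP in the gas phase; in this class two molecules become one; each reaction energy is the difference between the separate, relaxed molecules of the two sides: what the product side has, less what the reactant side has; each species counts as an ideal gas at 1 atm, 298.15 K. This step's reaction energy is -29.5 kcal/mol in electronic energy and -11.7 kcal/mol in free energy: a correction of +17.8 kcal/mol. Two molecules end as one, so free motion has turned into vibration: the entropy term alone comes to +14.7 kcal/mol; zero-point energy and thermal enthalpy make up the other +3.1 kcal/mol of the correction. Leaving the class aside and counting all 22,021 computed steps in which two molecules become one, none larger than 28 non-hydrogen atoms, the corrections have their median at +18.1 kcal/mol; +16.1 kcal/mol to +19.7 kcal/mol holds four in five; a step of an unknown class can go by this: add 18.1 kcal/mol to its electronic reaction energy, give or take 2.0 kcal/mol. The margin is too narrow for some kinds of joining, though, whose correction is only about 15 kcal/mol. Among 636 counted steps of this class the median correction is +17.5 kcal/mol; +16.6 kcal/mol to +18.5 kcal/mol holds four in five; this step lies inside that range. To estimate the reaction energy in free energy of a further step of this class, add 17.5 kcal/mol to its electronic reaction energy and allow 1.0 kcal/mol (how far that range reaches from its median); what the margin covers is the correction's spread, not the error of a reaction energy. On this step, by the count of molecules alone, -29.5 kcal/mol plus 18.1 kcal/mol gives -11.4 kcal/mol, 0.3 kcal/mol from the computed -11.7 kcal/mol: inside the count's margin of 2.0 kcal/mol. The class's rule yields -29.5 kcal/mol plus 17.5 kcal/mol, that is -12.0 kcal/mol, and leaves 0.3 kcal/mol to the computed -11.7 kcal/mol: inside the class's margin of 1.0 kcal/mol; the two estimates are equally close.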